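`Cc1ccc([C:1]([O:9][CH2:3][CH:7]=[CH2:8])=[CH2:6])cc1>>Cc1ccc([C:1](=[O:9])[CH2:6][CH2:8][CH:7]=[CH2:3])cc1`

`Fc1cc(F)cc([C:1]([O:9][CH2:3][CH:7]=[CH2:8])=[CH2:6])c1>>Fc1cc(F)cc([C:1](=[O:9])[CH2:6][CH2:8][CH:7]=[CH2:3])c1`

The pair shown is made of two reactions of a single class: from left to right as drawn, a Claisen-type [3,3]-sigmatropic rearrangement of an allyl vinyl or allyl aryl ether, sulfide or amine each time.

The single change between the two structures is the aryl group on C1: the 4-methylphenyl member carries a 4-methylphenyl group there, the 3,5-difluorophenyl member a 3,5-difluorophenyl group. On the left-hand side of each reaction stands an ether in which O9 links C1, the atom bearing the methylene carbon C6, to the allyl chain C3, C7, C8. On the right-hand side stands a ketone whose carbonyl carbon C1 carries a chain of C6, C8, C7 and C3, with C3 as the terminal alkene carbon. The right-hand side has a new bond, C6-C8, and O9-C3 is gone. In both reactions C1-O9 rises to a double bond and C3-C7 rises to a double bond, while C6-C1 drops to a single bond and C7-C8 drops to a single bond. On each side the aryl group is bonded directly to C1, an atom whose bonds change. The methyl group of the one member and the two fluorine atoms of the other stand on ring carbons further off from C1.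

The four reaction energies are electronic energies, computed for the gas phase; the four numbers rest on the structures optimised at B3LYP-D3(BJ)/def2-SVP; two reaction energies within 1.0 kcal/mol of each other are too close to call; otherwise the more negative one is named as the lower; right-hand side less left-hand side, taken between the reactant and the product, each at its lowest located minimum: that is either member's reaction energy. The 4-methylphenyl member has a reaction energy of -21.0 kcal/mol at B3LYP/def2-SVP, the 3,5-difluorophenyl member one of -19.8 kcal/mol: a difference of 1.2 kcal/mol, and the 4-methylphenyl member lies lower. At B3LYP-D3(BJ)/def2-SVP the 4-methylphenyl member shows a reaction energy of -20.8 kcal/mol, the 3,5-difluorophenyl member one of -20.1 kcal/mol; the two differ by 0.7 kcal/mol: too close to call. Run the 3,5-difluorophenyl member's reaction forwards and the 4-methylphenyl member's backwards, on paper: the energy of that exchange is the 3,5-difluorophenyl member's reaction energy less the 4-methylphenyl member's. On going from B3LYP/def2-SVP to B3LYP-D3(BJ)/def2-SVP the reaction energy of the 4-methylphenyl member shifts by +0.2 kcal/mol, the one of the 3,5-difluorophenyl member by -0.3 kcal/mol; the difference reads +1.2 kcal/mol at B3LYP/def2-SVP and +0.7 kcal/mol at B3LYP-D3(BJ)/def2-SVP and so changes by 0.5 kcal/mol. From 1,517 reactions of this class 1,479 pairs were formed and counted: the median shift of a reaction energy is 1.5 kcal/mol in size, the median change of a difference 0.7 kcal/mol; eight in ten differences change by 1.5 kcal/mol or less; ranking is possible at B3LYP/def2-SVP for 1,088 pairs: at B3LYP-D3(BJ)/def2-SVP the ranking comes out the same in 931, opposite in 5, too close to call in 152; this pair was itself counted. Looking ahead to the next pair of this class, the difference at B3LYP/def2-SVP is kept as the estimate at B3LYP-D3(BJ)/def2-SVP, with 1.5 kcal/mol either way covering eight cases out of ten; the ranking is kept in 931 of 1,088 ranked pairs; for a single reaction energy the median shift is 1.5 kcal/mol, two times the difference's 0.7 kcal/mol or more; what is measured is the change of level, not the error of either level. The rule, applied to this pair, misses by 0.5 kcal/mol, within the 1.5 kcal/mol allowed; the ranking that can be given at B3LYP/def2-SVP, with the 4-methylphenyl member lower, is too close to call at B3LYP-D3(BJ)/def2-SVP.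

How often such an estimate holds was counted on some computed cases of the class; for further cases it may hold less often.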